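Let us start from what the forecaster had on the board and what it lacked. It had the two drawn structures, the list of bonds that change, the level and the medium. It had no energy, no length and no bond order from the calculation.

The reactant is `C[C:5]1=[C:2]=[C:4]([NH2:9])[N:7]=[CH:8]1`, a five-membered ring. In that ring C5 carries the methyl group and is joined to C2 and to C8; C2 is joined to C4; C4 carries the amino nitrogen N9 and is joined to N7; N7 is joined to C8. The product is `C[C:5]#[C:2][C:4](=[N+:7]=[CH-:8])[NH2:9]`, an open chain. One ring bond goes: C5-C8 breaks. In the drawings C5-C2 rises to a triple bond, C2-C4 drops to a single bond and C4-N7 rises to a double bond, while C8 ends up with a formal negative charge and N7 with a formal positive one.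

From these drawings the forecaster reasoned that the bent cumulated unit in the small ring should be destabilized, and that opening the ring should release this. It expected the electrons to reorganize in a single cyclic movement. Against that, the forecaster judged the open dipole with its bare carbon terminus to be high in energy, and it expected the step to cost energy overall. The forecaster argued that such a ring opening should have its transition state displaced toward the product. It expected C5-C8 to be stretched well past a normal single bond there. For the barrier, the forecaster thought that the release in the cumulated unit would offset part of the cost.

Now we go to the optimised structures, and we take the geometry before anything else. The ring has a C5-C8 distance of 1.53 Å at the reactant end of the path, and the saddle point shows a C5-C8 distance of 2.65 Å at the transition state. On that distance, the forecast of 2.20 Å for C5-C8 was 0.45 Å too short.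

Next we ask how much bonding is left between these two carbons. A word on definitions: charges are IAO charges and bond orders are Wiberg bond orders in the IAO basis, at B3LYP-D3(BJ)/def2-SVP. The calculation finds a C5-C8 bond order of 0.20 at the transition state, alongside a C5-C2 bond order of 2.45. Put as progress, C5-C8 has made 86% of its change in bond order. The charge at the carbon end of the dipole goes with this: C8 carries a charge of 0.08 e on C8 at the reactant end of the path and then a charge of -0.24 e on C8 at the transition state. As for the shape of the path, the path runs in one stage. Where the saddle point lies along it is the next thing we ask: the blind forecast that the transition state would be late holds: the saddle point is late.

That leaves the height of the climb. We fix the convention once: barriers are counted from the minimum at the reactant end of the path; unless something else is named they are given in electronic energy, in the gas phase, at ωB97M-V/def2-TZVP//B3LYP-D3(BJ)/def2-SVP. For this ring opening we get a barrier in electronic energy above the minimum at the reactant end of the path at ωB97M-V/def2-TZVP//B3LYP-D3(BJ)/def2-SVP in the gas phase that comes to 38.9 kcal/mol. The blind forecast of 26.0 kcal/mol for the barrier in electronic energy above the minimum at the reactant end of the path at ωB97M-V/def2-TZVP//B3LYP-D3(BJ)/def2-SVP in the gas phase was 12.9 kcal/mol too low.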